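The ring of reacting atoms, five of them at the saddle point, can be read straight off the reaction as drawn: `[CH:5]#[N+:3][NH-:9].O=C(C(F)(F)F)[CH:6]=[CH2:4]>>O=C(C(F)(F)F)[C@H:6]1[NH:9][N:3]=[CH:5][CH2:4]1`. As drawn, from left to right, this step is a 1,3-dipolar cycloaddition of a nitrile imine to an alkene. Going round that ring, the atoms run C5, N3, N9, C6, C4 and back to C5. In the transition state, the ketone's carbonyl group is s-cis to the reacting C4-C6 double bond.

Partners, for my own later reference. `[CH:5]#[N+:3][NH-:9]` supplies the chain C5, N3, N9. C5 carries one hydrogen and is triple-bonded to N3. N3 carries the formal plus charge and has no hydrogen. N9 carries the formal minus charge and one hydrogen. `[CH2:4]=[CH:6]C(=O)C(F)(F)F` is a vinyl ketone and supplies C4 and C6, joined by a double bond. C4 is the methylene end. C6 carries one hydrogen and the carbonyl carbon, and that carbonyl carbon carries the trifluoromethyl group on its other side.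

Worth writing down what sits on the four atoms that take new bonds: one hydrogen on C5, one hydrogen on N9, two hydrogens on C4, and on C6 one hydrogen plus the trifluoroacetyl group. That acyl group is the one substituent at these atoms that is anything other than hydrogen. The chain of `C#[N+][NH-]` has no carbon substituent on it at all.

Now the bond changes, as drawn. Two bonds form: C5-C4 joins the carbon end of the chain to the methylene end of the alkene, and N9-C6 joins the nitrogen end of the chain to the carbon bearing the acyl group. Nothing breaks outright. C5-N3 is triple on the left and double on the right. C4-C6 drops to a single bond. N3-N9 is drawn single on both sides. No hydrogen moves: each of the four end atoms keeps the hydrogens it came with.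

The product `O=C([C@@H:6]1[CH2:4][CH:5]=[N:3][NH:9]1)C(F)(F)F` is neutral, with no formal charges left on N3 or N9. It has a five-membered ring with two adjacent nitrogens. N9 keeps its hydrogen, N3 is double-bonded to C5, and C4 is a ring methylene between C5 and C6. C6 is now a stereocentre, bonded to N9, C4, hydrogen and the carbonyl carbon. The carbonyl and the trifluoromethyl group come through unchanged, hanging off the ring at C6.

At B3LYP-D3(BJ)/def2-SVP in the gas phase: electronic energies, counted from the complex of the two partners; a bond's progress is the share made of its change in Wiberg bond order between the path's two ends. The step has a barrier of 2.8 kcal/mol and a reaction energy of -52.1 kcal/mol. The saddle point in numbers: C5-C4 2.25 Å (bond order 0.29) and N9-C6 2.65 Å (bond order 0.12). The 273 steps of its class, computed alike, have a median of 23% for how far the two forming bonds have come at the saddle point, and eight of ten lie between 19% and 26%; here it is 19% on the mean: this step lies at the lower edge of that span, within a point of its end. Of these steps the half with a reaction energy of -56.0 kcal/mol or under has its saddle points at a median of 22%, the other half at 25%: in this class the bonds have come less far at the saddle points of the more downhill steps; this step is of the less downhill half. Three classes, computed alike and ordered by their median reaction energies, each with that median and, behind it, the median of how far the bonds have come at its saddle points: this step's class, 273 steps: -56.0 kcal/mol, 23%; a [2+2] cycloaddition of a ketene with an alkene to a cyclobutanone, 53 steps: -28.4 kcal/mol, 41%; a retro-hetero-Diels-Alder loss of carbon dioxide from a 3,6-dihydro-2-pyranone to a diene, 409 steps: -0.4 kcal/mol, 53%. On a next step of this step's class allow for 4 points to either side of the class's median: eight of ten or more of its steps lie within that; less far the more downhill that next step is.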